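Notes to self on `C[C:3]12N([C:4]1=[CH2:2])[CH:8]2[OH:5]>>C[C:3]1=[C:4]([CH3:2])N1[CH:8]=[O:5]`. Start with what is drawn. The reactant `[CH2:2]=[C:4]1N2[CH:8]([OH:5])[C:3]12C` has two three-membered rings that share the nitrogen and C3. C3 carries a methyl group. C4 carries the exocyclic methylene C2. C8 carries the hydroxyl group, O5 with H5 on it. The product `C[C:3]1=[C:4]([CH3:2])N1[CH:8]=[O:5]` keeps only one three-membered ring, made of the nitrogen, C3 and C4, and the nitrogen now carries a formyl group built from C8 and O5.

Bond bookkeeping from the two drawings. C3-C8 breaks, which opens one of the two rings. O5-H5 breaks and C2-H5 forms, so the hydroxyl hydrogen ends up on the old methylene carbon and C2 becomes a methyl group. C8-O5 rises to a double bond. C3-C4 rises to a double bond. C2-C4 drops to a single bond. The reacting atoms H5, O5, C8, C3, C4 and C2 form a ring of six atoms at the transition state.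

What would one say with only the drawings in hand? The forecaster reasoned that six atoms passing electrons around a closed loop should do it in one stage through one transition state. The forecaster thought the ring bond between C3 and C8 was the weakest in the molecule, so that its stretching should lead the motion. It reasoned that the hydrogen would still be close to oxygen while this bond was already stretched, and that the transfer would finish afterward. The forecaster judged that the product ring with its double bond would be unfavourable, but it expected enough energy release for an early transition state. The forecaster argued that the opening of the bicyclic core should bring the barrier well below that of ordinary cases of this reaction type.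

Now the path itself. Conventions for these notes: what follows is electronic energy at B3LYP-D3(BJ)/def2-SVP in the gas phase wherever nothing else is named, with each barrier counted from the minimum at the reactant end of the path; bond orders are Wiberg bond orders in the IAO basis.

The thing to watch at the opening of the walk is the ring bond against the two bonds to H5. In the calculation, 24% into the stretch of the path in which the bonds change, the electronic energy at B3LYP-D3(BJ)/def2-SVP in the gas phase stands at 24.8 kcal/mol above the minimum at the reactant end of the path; C2-H5 is 2.01 Å long (bond order 0.05), O5-H5 is 0.98 Å long (0.79), C3-C8 is 1.74 Å long (0.77).

Next stop is the top of the profile, same three bonds. There, 69% into that stretch the energy stands at 43.3 kcal/mol; C2-H5 is 1.53 Å long (bond order 0.32), O5-H5 is 1.18 Å long (0.50), C3-C8 is 2.11 Å long (0.27). Reading the summit as the climb, the path has a barrier of 43.3 kcal/mol in electronic energy above the minimum at the reactant end of the path at B3LYP-D3(BJ)/def2-SVP in the gas phase. A single-point check on the same geometries yields a barrier of 48.2 kcal/mol in electronic energy above the minimum at the reactant end of the path at ωB97M-V/def2-TZVP//B3LYP-D3(BJ)/def2-SVP in the gas phase.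

How do the two bonds to H5 relate to each other? The computed bond orders say that along the path O5-H5 and C2-H5 change together.

Now the scoring. Height: the blind forecast of 24.0 kcal/mol for the barrier in electronic energy above the minimum at the reactant end of the path at B3LYP-D3(BJ)/def2-SVP in the gas phase was 19.3 kcal/mol too low. As for the sequence of ring opening and hydrogen release, the blind forecast that C3-C8 would change before O5-H5 along the path holds: along the path C3-C8 changes before O5-H5. The forecast that the transition state would be early does not hold: judged by how far the bond changes have come, the transition state is central. On the number of stages, the forecast that the path would run in one stage holds: along the path the bonds change in one stage.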